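`C[N:7]([C:6](N)=[O:9])[C:2](N)=O`

The ring of atoms in which the bonds change has four members at the saddle point, C2, N7, C6 and O9, and the reaction as drawn is `C[N:7]([C:6](N)=[O:9])[C:2](N)=O>>C/[N:7]=[C:6](\N)[O:9][C:2](N)=O`. A class here gathers steps in which the same bonds change; in this step a carbon-oxygen bond forms, a carbon-nitrogen bond breaks, a carbon-nitrogen single bond becomes a double bond and a carbon-oxygen double bond becomes a single bond; its fellow members are steps that start from one molecule, from two public data sets, recomputed here. Membership goes by the changing bonds and by which of them share an atom, not by what else the molecule bears; the largest member has 10 non-hydrogen atoms.

The reactant is an open chain in which two carbonyl groups are joined through one nitrogen. That nitrogen, N7, bears a methyl group and is bonded to both carbonyl carbons, C2 and C6. Each of these carbons bears an amino group and a doubly bonded oxygen, and the oxygen on C6 is the labelled one, O9. The molecule is neutral, with no formal charge on any atom. As drawn, O9 and C2 stand three bonds apart, along the path through C6 and N7.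

C2 changes partner: the C2-O9 bond forms and the N7-C2 bond breaks. At the other carbonyl carbon, N7-C6 rises to a double bond and C6-O9 drops to a single bond. What is new in the product is an oxygen link between two carbons, with O9 bonded to C6 and C2, and a carbon-nitrogen double bond. N7 now bears the methyl group and C6, while C6 bears N7, O9 and its amino group. C2 bears O9, its amino group and its doubly bonded oxygen.

One level throughout, B3LYP-D3(BJ)/def2-SVP, geometries and harmonic frequencies included; 298.15 K, an ideal gas at 1 atm; in this class one molecule passes through the saddle point; each barrier is taken from the minimum at the reactant end of the path. To reach a free energy of activation the electronic barrier is corrected for zero-point energy, for thermal enthalpy and, through minus the temperature times its change, for entropy. This step has an electronic barrier of 53.5 kcal/mol; in free energy it stands at 51.1 kcal/mol: a correction of -2.4 kcal/mol. Taken alone the entropy term amounts to -0.3 kcal/mol; with one molecule, translation is kept and rotation nearly so, and what changes is vibration. The class is counted over 111 steps: their median correction is -2.3 kcal/mol, and four in five of them fall between -3.1 kcal/mol and -1.1 kcal/mol; the step told here lies inside that range. The rule to carry over: electronic barrier less 2.3 kcal/mol gives the barrier in free energy, within 1.2 kcal/mol for at least four in five counted steps. The rule's answer for this step is 51.2 kcal/mol, the calculated barrier 51.1 kcal/mol; they part by 0.1 kcal/mol: inside the margin.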